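`O=[c:3]1[o:1][n:2][c:6](-[c:4]2cccc(F)c2)[o:7]1`

Notes to self on this ring. Reading the drawing: five ring atoms, in the order C3, O1, N2, C6, O7. C3 carries an exocyclic carbonyl oxygen and sits between the two ring oxygens O1 and O7. N2 is bonded to O1 on one side and to C6 on the other. C6 bears the aryl group through C4, and that aryl ring has a fluorine meta to C4.

The reaction as drawn: `O=[c:3]1[o:1][n:2][c:6](-[c:4]2cccc(F)c2)[o:7]1>>O=[C:3]=[O:1].Fc1ccc[c:4]([N:2]=[C:6]=[O:7])c1`.

The step drawn here, read from left to right, is a loss of carbon dioxide from a dioxazolone to an isocyanate (the Lossen type).

Going across, N2-O1, C3-O7 and C4-C6 break, and C4-N2 forms. O1-C3 rises to a double bond in the carbon dioxide, and C6-O7 rises to a double bond in the isocyanate.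

The forecaster pictured C4 sliding from C6 onto N2 with N2-O1 and C3-O7 stretching in the same transition state. The forecaster argued that this coupling would cost less than simple homolysis. It reasoned that the transition state would still have to pay for breaking the nitrogen-oxygen bond and for pushing the aryl ring into a bridging position. The forecaster expected the meta fluorine to slow the migration slightly. The forecaster inferred its barrier from the idea that such rings should decompose on prolonged heating. For the overall reaction, the forecaster expected a strongly downhill result. It reasoned that both products would be exceptionally stable cumulated systems. The weak nitrogen-oxygen bond of the reactant should add to that pull.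

Energies are given in electronic energy at ωB97M-V/def2-TZVP//B3LYP-D3(BJ)/def2-SVP in the gas phase, unless something else is named, and a barrier is counted from the reactant at its lowest located minimum.

The calculation places the saddle point at a barrier of 45.1 kcal/mol in electronic energy above the reactant at its lowest located minimum at ωB97M-V/def2-TZVP//B3LYP-D3(BJ)/def2-SVP in the gas phase. Concerning the height of that saddle point, the blind forecast of 33.0 kcal/mol for the barrier in electronic energy above the reactant at its lowest located minimum at ωB97M-V/def2-TZVP//B3LYP-D3(BJ)/def2-SVP in the gas phase was 12.1 kcal/mol too low.

Now the kinds of energy, one at a time. With zero-point energy included, the count stands at a barrier of 41.9 kcal/mol in electronic energy with zero-point energy above the reactant at its lowest located minimum at ωB97M-V/def2-TZVP//B3LYP-D3(BJ)/def2-SVP in the gas phase.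

The enthalpy of activation is the difference in enthalpy between the transition state and the reactant, so electronic energy plus zero-point energy plus the thermal terms.

Here the climb comes to a barrier of 42.7 kcal/mol in enthalpy above the reactant at its lowest located minimum at ωB97M-V/def2-TZVP//B3LYP-D3(BJ)/def2-SVP in the gas phase. The harmonic treatment of free energy has a barrier of 40.5 kcal/mol in free energy (harmonic, 1 atm) above the reactant at its lowest located minimum at ωB97M-V/def2-TZVP//B3LYP-D3(BJ)/def2-SVP in the gas phase. Treating the low modes after Grimme gives a barrier of 41.0 kcal/mol in free energy (low modes after Grimme, 1 atm) above the reactant at its lowest located minimum at ωB97M-V/def2-TZVP//B3LYP-D3(BJ)/def2-SVP in the gas phase.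

Then the standard state. The harmonic figure becomes a barrier of 40.5 kcal/mol in free energy (harmonic, 1 M) above the reactant at its lowest located minimum at ωB97M-V/def2-TZVP//B3LYP-D3(BJ)/def2-SVP in the gas phase. The Grimme figure becomes a barrier of 41.0 kcal/mol in free energy (low modes after Grimme, 1 M) above the reactant at its lowest located minimum at ωB97M-V/def2-TZVP//B3LYP-D3(BJ)/def2-SVP in the gas phase.

Where does the count start? The minimum at the reactant end of the path is a starting point of its own, and from there the calculation has a barrier of 45.1 kcal/mol in electronic energy above the minimum at the reactant end of the path at ωB97M-V/def2-TZVP//B3LYP-D3(BJ)/def2-SVP in the gas phase.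

Last, where the step leads. The step closes with a -41.3 kcal/mol reaction energy in electronic energy between the minima at the two ends of the path at ωB97M-V/def2-TZVP//B3LYP-D3(BJ)/def2-SVP in the gas phase. The geometry method gives a -46.3 kcal/mol reaction energy in electronic energy between the minima at the two ends of the path at B3LYP-D3(BJ)/def2-SVP in the gas phase. Next comes a -38.6 kcal/mol reaction energy in electronic energy between the separate, relaxed molecules of the two sides at ωB97M-V/def2-TZVP//B3LYP-D3(BJ)/def2-SVP in the gas phase.

The blind forecast of -47.0 kcal/mol for the reaction energy in electronic energy between the separate, relaxed molecules of the two sides at ωB97M-V/def2-TZVP//B3LYP-D3(BJ)/def2-SVP in the gas phase was 8.4 kcal/mol too low.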